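Start with what sits on the reacting atoms of this step: `[H]/[N:5]=[CH:9]\C.C/[N:8]=[CH:1]/N>>C[N:8]1[C@H:9](C)[NH:5][C@@H:1]1N`. What is called its class here: steps of two public data sets, computed anew, whose bonds form, break and change in order between the same elements and in the same pattern as this one's. What do you see on each molecule? In `[H]/[N:5]=[CH:9]\C` you have the imine of acetaldehyde. Its nitrogen, N5, carries one hydrogen, and its carbon, C9, carries a methyl group and a hydrogen. As drawn, the hydrogen on N5 and the methyl group on C9 stand cis across the double bond between those two atoms. In `C/[N:8]=[CH:1]/N` you have a formamidine with one methyl group. Its carbon, C1, carries a hydrogen and an amino group, and its doubly bonded nitrogen, N8, carries the methyl group. Here the methyl group and the amino group stand trans across the double bond between C1 and N8.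

Which atom joins which? Read the labels on the product side. C1-N5 forms, a new bond from the amidine carbon to the imine nitrogen. N8-C9 forms, a new bond from the methyl-bearing nitrogen to the imine carbon. And the two double bonds? C1-N8 drops to a single bond, and C9-N5 drops to a single bond. You can count two bonds that form and none that breaks, and no hydrogen passes from one atom to another. The amino nitrogen bears no label: none of its bonds changes.

What is new in `C[C@@H:9]1[NH:5][C@H:1](N)[N:8]1C`? It has a four-membered ring of alternating carbon and nitrogen atoms. N8 bears its methyl group, N5 its hydrogen, C9 a methyl group and a hydrogen, and C1 an amino group and a hydrogen. Both ring carbons are drawn as stereocentres.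

On geometries from B3LYP-D3(BJ)/def2-SVP throughout: electronic energies in the gas phase, with barriers from the separated molecules. This step's barrier reads 53.4 kcal/mol at B3LYP/def2-SVP and 47.6 kcal/mol at B3LYP-D3(BJ)/def2-SVP, a move by -5.8 kcal/mol. Among the 31 steps of its class computed alike the median move is -6.5 kcal/mol; between -6.9 kcal/mol and -5.5 kcal/mol lie eight of ten: this step lies inside that span. Add the class's median to a barrier at B3LYP/def2-SVP: in eight of ten or more of these steps the sum lay within 1.0 kcal/mol of the barrier at B3LYP-D3(BJ)/def2-SVP; on a next step of the class allow for as much. On this step itself 53.4 kcal/mol with the median added gives 46.9 kcal/mol, 0.7 kcal/mol from the 47.6 kcal/mol at B3LYP-D3(BJ)/def2-SVP: within that allowance; taken as it is, the barrier at B3LYP/def2-SVP misses that at B3LYP-D3(BJ)/def2-SVP by 5.8 kcal/mol; this step is one of the 31 steps counted.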